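Groups first, read off `CC(C)[C@@H]1[C@@H](C)[C@:1]2(C)[N:7]=[N:5][C@H:4]1[N:3]=[N:6]2>>CC(C)[C@@H]1[C@@H](C)[C:1](C)=[N:7][N:5]=[CH:4]1.[N:3]#[N:6]`: C1 carries a methyl group and C4 a hydrogen. The ring carbon bonded to C1 bears a methyl group as well, and the ring carbon bonded to C4 bears an isopropyl group; those two carbons are bonded to each other. That pair of carbons is one of three links between C1 and C4. The other two links are nitrogen pairs: N7 and N5, double-bonded to each other, with N7 on C1 and N5 on C4; and N6 and N3, double-bonded to each other, with N6 on C1 and N3 on C4. The reactant is one neutral molecule, with no formal charges in the drawing. Now the change. C1-N6 breaks and N3-C4 breaks, N3 and N6 leave as dinitrogen, and N6-N3 rises to a triple bond. The other product is a ring of six atoms. In it, C1-N7 rises to a double bond, leaving N7 as the only nitrogen on C1; C4-N5 rises to a double bond, leaving N5 as the only nitrogen on C4; and N5-N7 drops to a single bond.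

This reaction's class has a card (the numbers of one class's reactions, counted together), which rests on 30 reactions of our own computing; each is, as drawn, a retro-Diels-Alder loss of dinitrogen from the bridged adduct of an azine and an alkene or allene; without exception they start from the adduct of 3-methyl-1,2,4,5-tetrazine and an (E)-1,2-disubstituted alkene. A barrier counts from the minimum at the reactant end of the path; all energies are electronic, at ωB97M-V/def2-TZVP//B3LYP-D3(BJ)/def2-SVP in the gas phase. 12.0 kcal/mol is the card's median barrier, and 11.4 kcal/mol to 13.0 kcal/mol holds eight of ten of its barriers. As an estimate for a member left out, the median of the others has a mean absolute error of 0.6 kcal/mol; for 100% of the members it lies within two kcal/mol. Made without this reaction, the estimate is 12.1 kcal/mol. Computed for this reaction itself, the barrier is 12.0 kcal/mol. Against the card's middle eight tenths this barrier lies inside the span. The estimate missed by 0.1 kcal/mol, too high; that is smaller than the card's mean error of 0.6 kcal/mol. The card tells the two breaking bonds by their length: in each of its reactions the shorter one and the longer one; at the saddle point, eight of ten of the card's reactions show the shorter breaking bond (N3-C4 here) at 1.77 Å to 1.81 Å; estimate 1.79 Å, calculation 1.79 Å; eight of ten of the card's reactions show the longer breaking bond (C1-N6 here) at 1.81 Å to 1.85 Å; estimate 1.83 Å, calculation 1.84 Å.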